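How high is the barrier of the step `FC(F)(F)c1cccc([N:5]=[N+:8]=[N-:3])c1.CC(=O)[C:4]#[CH:2]>>CC(=O)[c:4]1[n:3][n:8][n:5](-c2cccc(C(F)(F)F)c2)[cH:2]1`, and how far does that number depend on the way it is quoted?

Start with the groups on the reacting atoms. In the azide, N5 carries the aryl ring with its trifluoromethyl group, N8 stands in the middle of the chain, and N3 is the free end. In the alkyne, C4 carries the acetyl group, while C2 carries only a hydrogen. Bonds N5-C2 and N3-C4 form, so a ring of five atoms closes.

The step drawn here, read from left to right, is a 1,3-dipolar cycloaddition of an azide to an alkyne.

The forecaster reasoned that the acetyl group would lower the vacant orbital of the alkyne and reduce the barrier. It reasoned that the polarization of both partners would favour this pairing of ends. The forecaster reasoned that the two new bonds and the stability of the new ring would outweigh what the alkyne and the azide would give up. Conjugation of the acetyl group with the ring should add further stabilization.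

Now the energies, and first their convention: what follows is electronic energy at ωB97M-V/def2-TZVP on geometries from B3LYP-D3(BJ)/def2-SVP in the gas phase, with each barrier counted from the separated molecules, wherever nothing else is named. For this saddle point the calculation arrives at a barrier that comes to 17.3 kcal/mol in electronic energy above the separated molecules at ωB97M-V/def2-TZVP//B3LYP-D3(BJ)/def2-SVP in the gas phase. The blind forecast of 22.0 kcal/mol for the barrier in electronic energy above the separated molecules at ωB97M-V/def2-TZVP//B3LYP-D3(BJ)/def2-SVP in the gas phase came out 4.7 kcal/mol too high.

One set of structures, the saddle point and the minima on both sides as optimised at B3LYP-D3(BJ)/def2-SVP, gives a barrier in electronic energy above the separated molecules in the gas phase of 11.9 kcal/mol at B3LYP-D3(BJ)/def2-SVP, 15.9 kcal/mol at M06-2X/6-31G(d), 11.6 kcal/mol at PBE0-D3(BJ)/def2-SVP, 14.2 kcal/mol at PBE0-D3(BJ)/def2-TZVP and 17.3 kcal/mol at ωB97M-V/def2-TZVP.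

Each of these can then be set against the level that built the geometries. Taking them in turn, from B3LYP-D3(BJ)/def2-SVP to M06-2X/6-31G(d)//B3LYP-D3(BJ)/def2-SVP the barrier, counted from the separated molecules, rises by 4.0 kcal/mol; both barriers are in electronic energy in the gas phase. Next, from B3LYP-D3(BJ)/def2-SVP to PBE0-D3(BJ)/def2-SVP//B3LYP-D3(BJ)/def2-SVP the barrier, counted from the separated molecules, moves by 0.3 kcal/mol: the two values count as about the same; both barriers are in electronic energy in the gas phase. For the third comparison, from B3LYP-D3(BJ)/def2-SVP to PBE0-D3(BJ)/def2-TZVP//B3LYP-D3(BJ)/def2-SVP the barrier, counted from the separated molecules, rises by 2.3 kcal/mol; both barriers are in electronic energy in the gas phase.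

The medium comes last, with two continuum models for each of two solvents. For the first solvent, the barrier, counted from the separated molecules, moves by 0.9 kcal/mol on the way from the gas phase into a conductor-like polarizable continuum model of acetonitrile, at B3LYP-D3(BJ)/def2-SVP, in electronic energy: the two values count as about the same. Its second model brings a further figure: the barrier, counted from the separated molecules, moves by 0.2 kcal/mol on the way from the gas phase into the SMD (solvation model based on density) continuum model of acetonitrile, at B3LYP-D3(BJ)/def2-SVP, in electronic energy: the two values count as about the same. Turning to the other solvent, the barrier, counted from the separated molecules, moves by 0.6 kcal/mol on the way from the gas phase into a conductor-like polarizable continuum model of toluene, at B3LYP-D3(BJ)/def2-SVP, in electronic energy: the two values count as about the same. With its second model, the barrier, counted from the separated molecules, moves by 0.5 kcal/mol on the way from the gas phase into the SMD (solvation model based on density) continuum model of toluene, at B3LYP-D3(BJ)/def2-SVP, in electronic energy: the two values count as about the same.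

What remains is where the step leads. The path ends with a reaction energy of -71.4 kcal/mol in electronic energy between the minima at the two ends of the path at ωB97M-V/def2-TZVP//B3LYP-D3(BJ)/def2-SVP in the gas phase. The geometry's own level yields a reaction energy of -68.6 kcal/mol in electronic energy between the minima at the two ends of the path at B3LYP-D3(BJ)/def2-SVP in the gas phase. A further count yields a reaction energy of -77.2 kcal/mol in electronic energy between the separate, relaxed molecules of the two sides at ωB97M-V/def2-TZVP//B3LYP-D3(BJ)/def2-SVP in the gas phase. The blind forecast of -61.0 kcal/mol for the reaction energy in electronic energy between the separate, relaxed molecules of the two sides at ωB97M-V/def2-TZVP//B3LYP-D3(BJ)/def2-SVP in the gas phase came out 16.2 kcal/mol too high.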